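On seeing the structures the forecaster thought at once of charge. The reaction as drawn is `c1(cccc2CC[N:6](CC)CCc21)OC.[Br:1][CH2:8]c1ccc(F)cc1>>CC[N@+:6]1([CH2:8]c2ccc(F)cc2)CCc2cccc(OC)c2CC1.[Br-:1]`. The change drawn is a halide displacement at carbon by a tertiary amine. The substrate is a tertiary amine with an ethyl group on nitrogen and a seven-membered ring fused to a methoxy-bearing benzene ring. In the fluorobenzyl bromide, C8 is the methylene carbon that holds Br1. N6-C8 forms and C8-Br1 breaks, which gives a cation with a charged nitrogen and a bromide anion.

The forecaster reasoned that turning two neutral partners into a cation and an anion would have to be paid for in the electronic energy. It reasoned that the benzylic carbon, the weak carbon-bromine bond and a strong trialkyl nitrogen donor should all bring the barrier down. It judged the para fluorine to have a small effect. The forecaster argued that the ethyl group and the two ring methylene groups around N6 would get in the way of the incoming C8, and that this would push the barrier up. It also expected some contacts between the aromatic ring and the amine to be lost at the transition state, and that loss should add to the barrier. The forecaster judged these effects against each other to reach one figure for the barrier. It reasoned that C8-Br1 should be stretched well past its normal length, given the ionic character it expected at the saddle point. It also reasoned that the groups around N6 should keep N6-C8 longer than in the product.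

Behind both geometries and energies stands the neural network potential OrbMol v2. Barriers count from the two partners' complex, in gas-phase electronic energy, unless said otherwise.

The height of the step comes out as a barrier of 26.2 kcal/mol. The blind forecast of 17.0 kcal/mol for the barrier lies 9.2 kcal/mol under the calculated value. The path began from a single initial conformer.

Now the geometry around the reacting carbon. The three atoms in play make an angle N6-C8-Br1 of 158° at the transition state.

Next, how much bonding is present at the saddle point. GFN2-xTB supplied the Wiberg bond orders and the charges. The structure there has N6-C8 with a bond order of 0.36 in the transition structure, alongside C8-Br1 with a bond order of 0.44.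

The bond to bromine comes next. The computation finds a C8-Br1 distance of 1.96 Å at the reactant end of the path, and C8-Br1 at 2.58 Å at the saddle point. The forecast of 2.50 Å for C8-Br1 is 0.08 Å shorter than the calculated value.

That leaves the bond to nitrogen. The optimised structures show N6-C8 of length 1.53 Å at the product end of the path, and N6-C8 at 2.00 Å at the saddle. The forecast of 2.10 Å for N6-C8 is 0.10 Å longer than the calculated value. The potential imitates ωB97M-V/def2-TZVPD.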